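`CC(=O)c1cccc[c:3]1-[c:5]1[n:6][o:7][c:9](=O)[o:2]1`

C3-N6 has to form, and C3-C5, N6-O7 and C9-O2 have to break, in this step: `CC(=O)c1cccc[c:3]1-[c:5]1[n:6][o:7][c:9](=O)[o:2]1>>CC(=O)c1cccc[c:3]1[N:6]=[C:5]=[O:2].O=[C:9]=[O:7]`. As drawn, from left to right, this step is a loss of carbon dioxide from a dioxazolone to an isocyanate (the Lossen type).

The molecule on the left is a benzene ring carrying two groups on neighbouring carbons: an acetyl group and a five-membered ring made of two carbons, two oxygens and one nitrogen. In that ring C5 is the carbon attached to the benzene ring at C3, and it is double-bonded to N6; N6 is tied to O7, O7 to C9, C9 to O2, and O2 back to C5. C9 also carries a carbonyl oxygen outside the ring. No hydrogen sits on C5, N6 or C9. The acetyl group stands on the ring carbon next to C3, and the other neighbour of C3 is a plain ring carbon bearing hydrogen.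

On the right stand two separate molecules. C3 passes from C5 to N6, and the benzene ring of the isocyanate is bound to nitrogen. That molecule ends in a chain of N6, C5 and O2, with C5 in the middle, double-bonded to both neighbours, and C5-O2 rises to a double bond. The second molecule is carbon dioxide, with C9 in the middle between O7 and the former carbonyl oxygen, and O7-C9 rises to a double bond.

By reaction energy is meant the difference between the separate, relaxed molecules of the two sides; the comparison is of electronic energies in the gas phase; the two levels differ in how the energy is computed, not in the structures: the geometries are those of B3LYP-D3(BJ)/def2-SVP. For this step the calculation gives a reaction energy of -46.5 kcal/mol at B3LYP-D3(BJ)/def2-SVP and of -49.4 kcal/mol at B3LYP-D3(BJ)/def2-TZVP; the shift is -2.9 kcal/mol. Over 256 counted steps of this class, the shift has a median of -3.9 kcal/mol, eight of ten from -4.5 kcal/mol to -3.5 kcal/mol; this step is among those counted and lies over that span. On a further step of the class, its reaction energy at B3LYP-D3(BJ)/def2-SVP less 3.9 kcal/mol stands for the one at B3LYP-D3(BJ)/def2-TZVP; 0.6 kcal/mol is the margin, as far as that span reaches from the median; the margin is on the shift between the two levels alone, not on how accurate either level is. Applied to this step, the rule turns -46.5 kcal/mol into -50.4 kcal/mol (less 3.9 kcal/mol); the value computed at B3LYP-D3(BJ)/def2-TZVP is -49.4 kcal/mol, a gap of 1.0 kcal/mol, outside the margin.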